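How high is the barrier to turning this amide about its central bond? The drawing settles what moves: `FC(F)(c1cc(C(Nc2c[c:4]([NH:2][C:7]([c:3]3[n:6]cccc3)=[O:8])[c:5](cc2)C)=O)ccc1)F` A pyridine ring carries the carbonyl carbon C7 through C3, and N2 joins that carbonyl to an aryl ring at C4, with a methyl group on the neighbouring ring carbon C5. Opposite the methyl group, the aryl ring bears a second amide, which ends in a trifluoromethyl-substituted benzene ring. The moving part is C7-N2. The step is a turn about the bond from carbon to nitrogen of an N-aryl amide. The aryl ring and the pyridine ring are the two groups to follow as this bond turns. Both energies and geometries were computed with the neural network potential OrbMol v2.

The forecaster read the starting form as the ordinary amide arrangement, with the aryl ring beside O8 and H2 reaching toward N6, and took the pyridine ring to lie in the carbonyl plane with N6 turned away from O8, which spared a lone-pair repulsion and gave a well-settled minimum. Turning about C7-N2 was held to break the amide resonance, and the forecaster noted that the aryl ring competes for the lone pair on N2, which tends to lower the barrier in aryl amides. Here the methyl group beside C4 was judged to twist that ring out of plane, offering less relief at the top, and the weakened contact between H2 and N6 was taken to add a little to the cost. The forecaster settled on a moderate barrier. For the end state the forecaster placed H2 beside O8 and the aryl ring against the pyridine ring, with the contact lost, N6 either facing the aryl ring or turned toward O8, and both rings out of plane, and these costs together put the end well above the start. At the top, the forecaster had C7-N2 losing its partial double-bond character and stretching.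

The calculation then answers the opening question. The scale is gas-phase electronic energy, from the starting minimum, if nothing else is said. The path passes over a saddle point 20.2 kcal/mol above the start in electronic energy. The path was followed from a single initial conformer. The guess for the barrier in electronic energy, 18.0 kcal/mol, was 2.2 kcal/mol too low. The same profile yields a barrier of 18.7 kcal/mol in free energy at 298 K, low modes treated after Grimme and a barrier of 14.2 kcal/mol in electronic energy for the way back. Only one of the two paths over the top was followed. The end lies 6.0 kcal/mol above the start in electronic energy. The guess of 8.5 kcal/mol for end minus start in electronic energy ended up 2.5 kcal/mol too high. In free energy at 298 K the end lies at 4.9 kcal/mol against the start.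

C4 and H2 trade places: C4 is on the side of O8 at the outset, H2 at the finish. At the outset the torsion O8-C7-N2-H2 is about -170°, at the top 75°, at the finish about 5°. At the top the torsion angle O8-C7-N2-C4 comes to -66°; it is about -5° at the outset and about -160° at the finish. At the top C4 and H2 straddle the carbonyl plane and lean toward O8. C7-N2 moves from 1.36 Å through 1.43 Å at the top to 1.37 Å. The guess for the axis at the transition state, 1.44 Å, proved 0.01 Å too long. The total of the bond angles around N2 reads about 350° at the top, against 358° at the outset and 359° at the finish. H2···N6 is 2.2 Å at the outset, 3.2 Å at the top and 3.8 Å at the finish. The group joined through C4-N2 turns as well. The departure from flat about C4-N2 reads about 25° at the top, against about 60° at the outset and about 40° at the finish. C7-C3 turns as well on the way. C7-C3 is 1.51 Å at the outset, 1.50 Å at the top and 1.51 Å at the finish. The potential stands in for ωB97M-V/def2-TZVPD.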